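`CC(=O)[N-:6]/[N+:3](C)=[N:4]/C1CC1.[CH:1]#[CH:9]>>CC(=O)[N:6]1[N:3](C)[N:4](C2CC2)[CH:1]=[CH:9]1`

`CC/[N:4]=[N+:3](\C)[N-:6]C(C)=O.[CH:1]#[CH:9]>>CC[N:4]1[N:3](C)[N:6](C(C)=O)[CH:9]=[CH:1]1`

The pair shown is made of two reactions of a single class: from left to right as drawn, a 1,3-dipolar cycloaddition of an azimine to an alkyne each time.

In both the cyclopropyl member and the ethyl member, the left-hand side holds the same alkyne, with carbons C1 and C9, and an azimine chain of three nitrogens, N6, N3 and N4. N6 carries the formal negative charge and an acetyl group, N3 carries the formal positive charge and a methyl group, and N4 is joined to N3 by a double bond. The right-hand side of each reaction is one neutral molecule with a five-membered ring. Its ring atoms are N6, N3, N4, C1 and C9. The new bonds, the same in both reactions, are N4-C1 and N6-C9. No bond of the left-hand side is gone altogether. N4-N3 drops to a single bond, and C1-C9, a triple bond on the left-hand side, is a double bond on the right-hand side. The formal charges on N6 and N3 are gone. The one group that is changed stands on N4: the cyclopropyl member has a cyclopropyl ring there, the ethyl member an ethyl group. On both sides of each reaction, this group sits directly on N4, an atom whose bonds change.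

Only the medium changes; the reaction energies stay electronic and at B3LYP-D3(BJ)/def2-SVP; a reaction energy is, for both members, the difference between the separate, relaxed molecules of the two sides, left-hand side subtracted from right-hand side; structures are not part of the comparison: reactants and products are the gas-phase ones in both media; lower means more negative or less positive, and a lower member is named only where the two differ by more than 1.0 kcal/mol. The cyclopropyl member's reaction energy in the gas phase amounts to -66.5 kcal/mol, the ethyl member's to -68.6 kcal/mol; the two differ by 2.1 kcal/mol, with the ethyl member the lower. In a conductor-like polarizable continuum model of toluene the cyclopropyl member shows a reaction energy of -62.7 kcal/mol, the ethyl member one of -64.7 kcal/mol: the ethyl member is lower in reaction energy by 2.0 kcal/mol. The difference, the ethyl member's reaction energy less the cyclopropyl member's, is itself a reaction energy: that of a formal exchange, the ethyl member's reaction run forwards and the cyclopropyl member's run backwards. The cyclopropyl member's reaction energy shifts by +3.8 kcal/mol between the gas phase and the conductor-like model of toluene; the ethyl member's shifts by +3.9 kcal/mol; the difference reads -2.1 kcal/mol in the gas phase and -2.0 kcal/mol in the conductor-like model of toluene and so changes by 0.1 kcal/mol. For this class the count runs over 570 pairs, which draw on 377 reactions: this change of medium shifts a reaction energy by 3.7 kcal/mol and the difference within a pair by 0.8 kcal/mol, median sizes; in eight pairs out of ten the difference changes by at most 1.7 kcal/mol; 447 pairs can be ranked in the gas phase, and in the conductor-like model of toluene the ranking is unchanged in 423, reversed in none and lost, as too close, in 24; this pair is part of that count. For a pair of the class that was not counted, the difference in the gas phase serves as the estimate in the conductor-like model of toluene, to within 1.7 kcal/mol eight times out of ten; of the 447 ranked pairs the ranking survives in 423; single reaction energies are shifted at least twice as much, 3.7 kcal/mol against 0.8 kcal/mol in the median; the accuracy of the continuum model is not what these counts test. For this pair the rule is off by 0.1 kcal/mol, a miss within the 1.7 kcal/mol that covers eight pairs in ten; in the gas phase as in the conductor-like model of toluene, the lower reaction energy belongs to the ethyl member.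

How often such an estimate holds was counted on some computed cases of the class; for further cases it may hold less often.

With the geometries unchanged, a better level, ωB97M-V/def2-TZVP, gives gas-phase reaction energies of -65.2 kcal/mol for the cyclopropyl member and -66.3 kcal/mol for the ethyl member. In toluene, by the same solvent shifts as above, they become -61.4 kcal/mol for the cyclopropyl member and -62.4 kcal/mol for the ethyl member, so there the two reaction energies are too close to rank.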